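A: Here is the step as drawn: `C[N+:4](=[CH2:5])[C-:3](C1CC1)[CH:8]=[C:9](C)[CH3:2]>>C[N:4]([CH3:5])/[C:3](C1CC1)=[CH:8]\[C:9](C)=[CH2:2]`. C5 is a methylene end on N4, and N4 also carries a methyl group and the formal positive charge. C3, next to N4, carries the formal negative charge and a cyclopropyl ring. C8 links C3 to C9, and C9 holds two methyl groups, one of them being C2.

B: Between which atoms does the hydrogen travel?

A: As drawn, from left to right, this step is a [1,6] shift of hydrogen from a methyl group, cis to the dipole on the far carbon of the vinyl group, to the methylene end of a vinyl azomethine ylide, giving an N-methyl-1-aminodiene.

B: Then H2 leaves C2 and ends on C5. What else has to change in the drawing?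

A: H2-C2 breaks and H2-C5 forms. C2-C9 rises to a double bond and C8-C3 rises to a double bond, while C9-C8 drops to a single bond and N4-C5 drops to a single bond. The drawn product `[CH2:2]=[C:9](C)/[CH:8]=[C:3](/C1CC1)[N:4](C)[CH3:5]` carries no formal charges, and N4 now bears C5 as a second methyl group.

B: Two questions, then. When someone says "the barrier" for this shift, which number is meant? And how much does that number depend on the method and the medium?

A: We need a convention ahead of any energy: unless the sentence names something else, read every energy as electronic energy at ωB97M-V/def2-TZVP on geometries from B3LYP-D3(BJ)/def2-SVP in the gas phase and every barrier as measured from the reactant at its lowest located minimum. The shift of H2 from C2 to C5 has an 8.4 kcal/mol barrier above the reactant at its lowest located minimum, in electronic energy at ωB97M-V/def2-TZVP//B3LYP-D3(BJ)/def2-SVP in the gas phase.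

B: What do other methods make of the same structures?

A: With the saddle point and the minima on both sides kept as optimised at B3LYP-D3(BJ)/def2-SVP, the barrier in electronic energy above the reactant at its lowest located minimum in the gas phase comes to 5.5 kcal/mol at B3LYP-D3(BJ)/def2-SVP, 5.9 kcal/mol at B3LYP-D3(BJ)/6-31G(d), 3.8 kcal/mol at PBE0-D3(BJ)/def2-SVP, 5.3 kcal/mol at ωB97X-D/def2-SVP and 8.4 kcal/mol at ωB97M-V/def2-TZVP.

B: Now set each one against the method that supplied the geometries.

A: Take the basis set to begin with: from B3LYP-D3(BJ)/def2-SVP to B3LYP-D3(BJ)/6-31G(d)//B3LYP-D3(BJ)/def2-SVP the barrier, counted from the reactant at its lowest located minimum, moves by 0.4 kcal/mol: the two values count as about the same; both barriers are in electronic energy in the gas phase. For one functional swapped in, from B3LYP-D3(BJ)/def2-SVP to PBE0-D3(BJ)/def2-SVP//B3LYP-D3(BJ)/def2-SVP the barrier, counted from the reactant at its lowest located minimum, falls by 1.7 kcal/mol; both barriers are in electronic energy in the gas phase. For the other, from B3LYP-D3(BJ)/def2-SVP to ωB97X-D/def2-SVP//B3LYP-D3(BJ)/def2-SVP the barrier, counted from the reactant at its lowest located minimum, moves by 0.2 kcal/mol: the two values count as about the same; both barriers are in electronic energy in the gas phase.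

B: Does a continuum around the molecule move the saddle point relative to the reactant?

A: Acetonitrile comes in two forms. With the first, going from the gas phase to a conductor-like polarizable continuum model of acetonitrile at B3LYP-D3(BJ)/def2-SVP, in electronic energy, moves the barrier, counted from the reactant at its lowest located minimum, by 0.3 kcal/mol: the two values count as about the same. With the second, going from the gas phase to the SMD (solvation model based on density) continuum model of acetonitrile at B3LYP-D3(BJ)/def2-SVP, in electronic energy, moves the barrier, counted from the reactant at its lowest located minimum, by 0.4 kcal/mol: the two values count as about the same.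

B: And toluene?

A: Here too there are two forms. With the first, going from the gas phase to a conductor-like polarizable continuum model of toluene at B3LYP-D3(BJ)/def2-SVP, in electronic energy, moves the barrier, counted from the reactant at its lowest located minimum, by 0.1 kcal/mol: the two values count as about the same. With the second, going from the gas phase to the SMD (solvation model based on density) continuum model of toluene at B3LYP-D3(BJ)/def2-SVP, in electronic energy, moves the barrier, counted from the reactant at its lowest located minimum, by 0.2 kcal/mol: the two values count as about the same.

B: Where does the step lead?

A: The step has a reaction energy of -22.7 kcal/mol between the minima at the two ends of the path, in electronic energy at B3LYP-D3(BJ)/def2-SVP in the gas phase. It also has a reaction energy of -26.9 kcal/mol between the minima at the two ends of the path, in electronic energy at ωB97M-V/def2-TZVP//B3LYP-D3(BJ)/def2-SVP in the gas phase.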